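As drawn, `O=c1o[cH:3][cH:6][cH:7][c:1]1F.COB(OC)[C:9]#[CH:4]>>COB(OC)[C:9]1=[CH:4][C@@H:3]2OC(=O)[C@@:1]1(F)[CH:7]=[CH:6]2` puts a fluorine atom on C1, directly beside the lactone carbonyl carbon, and the ring oxygen directly beside C3, which bears a hydrogen. As drawn, from left to right, this step is a Diels-Alder reaction of a 2-pyrone with an alkyne.

The pyrone `O=c1o[cH:3][cH:6][cH:7][c:1]1F` is a six-membered ring. Going round from the carbonyl carbon, the ring holds the ring oxygen, then C3, C6, C7 and C1, and C1 closes back onto the carbonyl carbon. Its diene unit runs C1, C7, C6, C3, with double bonds drawn at C1-C7 and C6-C3 and a single bond at C7-C6 in the matching formula. C6 and C7 each bear a hydrogen. The reacting ends of this unit are C1 and C3. The partner `[CH:4]#[C:9]B(OC)OC` is a terminal alkyne with a triple bond at C9-C4. C9 bears a boron atom, which in turn holds two methoxy groups, and C4 bears a hydrogen.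

Two bonds form, C1-C9 and C3-C4. The fluorine-bearing end of the diene is thus joined to the boron-bearing alkyne carbon, and the oxygen-bearing end to the hydrogen-bearing alkyne carbon. Within the diene unit, C1-C7 drops to a single bond, C6-C3 drops to a single bond, and C7-C6 rises to a double bond. C9-C4 drops to a double bond. No bond breaks as drawn, and the carbonyl group and the ring oxygen stay in the molecule.

The product `COB(OC)[C:9]1=[CH:4][C@H:3]2[CH:6]=[CH:7][C@:1]1(F)C(=O)O2` is bicyclic, with a new ring of six carbons, C1, C9, C4, C3, C6 and C7, spanned by the lactone unit. C1 and C3 are its bridgeheads, linked by three bridges of two atoms each. C1 now bears the fluorine, the carbonyl carbon, C7 and C9, and C3 bears the ring oxygen, a hydrogen, C6 and C4.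

Counted from the separated molecules; in this class two molecules meet at the saddle point; all at B3LYP-D3(BJ)/def2-SVP, geometries and harmonic frequencies too, as ideal gases at 298.15 K and 1 atm each. A Gibbs free energy of activation adds to the electronic barrier the changes in zero-point energy, thermal enthalpy and, times minus the temperature, entropy. This reaction's barrier: 11.7 kcal/mol in electronic energy, 26.0 kcal/mol in free energy; the correction is +14.3 kcal/mol. By itself the entropy term is +14.0 kcal/mol: two molecules that moved freely are one unit at the saddle point, and that motion is now vibration. 157 reactions counted for the class: a median correction of +13.5 kcal/mol, four in five between +12.4 kcal/mol and +14.8 kcal/mol; here it lies inside that range. For a further reaction of the class: its electronic barrier plus 13.5 kcal/mol, margin 1.3 kcal/mol: enough in at least four of five counted reactions. This reaction's own sum, 25.2 kcal/mol, misses the computed 26.0 kcal/mol by 0.8 kcal/mol: inside the margin.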